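In `CC[C@H:9]1[C:7](=O)[CH:8]=[C:4]1c1ccccc1>>CC/[CH:9]=[C:4](/c1ccccc1)[CH:8]=[C:7]=O` the bond that has to break is C7-C9, and the double bonds that have to be made are C7-C8 and C4-C9, each built on a single bond already in place, while C8-C4 gives up its double bond. The step drawn here, read from left to right, is an electrocyclic ring opening of a cyclobutenone to a vinylketene.

The starting material, `CC[C@H:9]1[C:7](=O)[CH:8]=[C:4]1c1ccccc1`, is a four-membered ring of four carbons. Going round it, C9 is joined to C7, C7 to C8, C8 to C4, and C4 to C9. C7 is the ring's carbonyl carbon: it bears a doubly bound oxygen and no hydrogen. C8 bears one hydrogen and shares the ring's one carbon-carbon double bond with C4. C4 bears the phenyl group and no hydrogen. C9 is the one saturated carbon of the ring: it bears the ethyl group and one hydrogen, and it is drawn as a stereocentre of defined configuration. The bond that breaks therefore joins the carbonyl carbon to that stereocentre.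

The product, `CC/[CH:9]=[C:4](\[CH:8]=[C:7]=O)c1ccccc1`, is an open chain with no ring apart from the phenyl group. Its new feature at one end is the ketene unit, in which C7 bears the oxygen and C8 through two double bonds. At the other end, the new C4-C9 double bond carries the ethyl group on C9 and the phenyl group on C4, drawn trans to each other, and C9 is a stereocentre no longer.

Barriers from the reactant at its lowest located minimum, in electronic energy, in the gas phase, on geometries optimised at B3LYP-D3(BJ)/def2-SVP. 28.5 kcal/mol at B3LYP-D3(BJ)/def2-SVP, 31.3 kcal/mol at ωB97M-V/def2-TZVP: this step's barrier moves by +2.8 kcal/mol between the two. Of its class 578 steps are computed alike: for them that move has a median of +3.4 kcal/mol, and eight of ten lie between +2.4 kcal/mol and +4.4 kcal/mol: this step lies inside that span. In eight of ten or more of these steps the class's median, added to the barrier at B3LYP-D3(BJ)/def2-SVP, gave the barrier at ωB97M-V/def2-TZVP to within 1.0 kcal/mol: on a next step of the class computed alike allow for that much. On this step itself 28.5 kcal/mol with the median added gives 31.9 kcal/mol, 0.6 kcal/mol from the 31.3 kcal/mol at ωB97M-V/def2-TZVP: within that allowance.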